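`C/[CH:4]=[CH:8]/C.C[C:9](=[O:6])[O:10][OH:7]`

Two bonds have to be made to a single oxygen in this step: C4-O7 forms and C8-O7 forms, and with them the three-membered ring of the product `C[C@H:4]1[O:7][C@@H:8]1C` is drawn. A third new bond, H7-O6, forms within the other partner. Against these stand two losses, for O7-H7 breaks and O7-O10 breaks. The whole change reads `C/[CH:4]=[CH:8]/C.C[C:9](=[O:6])[O:10][OH:7]>>C[C@@H:4]1[C@@H:8](C)[O:7]1.C[C:9]([OH:6])=[O:10]`.

The drawn structures tell the rest of the bookkeeping. In the alkene `C/[CH:4]=[CH:8]/C` the atoms C4 and C8 are joined by a double bond, and C4-C8 drops to a single bond in the ring. In the peracid `C[C:9](=[O:6])[O:10][OH:7]` the terminal oxygen O7 carries H7 and is linked through O10 to the carbon C9, which bears the doubly bonded O6. In the acid `C[C:9]([OH:6])=[O:10]` the roles of the two oxygens on C9 are exchanged: O10-C9 rises to a double bond, while C9-O6 drops to a single bond and O6 now holds the former H7. O7 thus leaves the peracid altogether and ends between C4 and C8.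

The saddle point for this transfer, and the minima on both sides of it, were optimised at B3LYP-D3(BJ)/def2-SVP; every other level discussed below is a single point on those geometries. What a review of this case has to ask is narrow. How high is the barrier at the level of the geometries? What do the three further levels give for the same saddle point? How far does each number lie from that of the geometry's own level, and in which direction?

A convention is needed for what comes next: unless something else is named, an energy here is an electronic energy at B3LYP-D3(BJ)/def2-SVP in the gas phase, and a barrier is counted from the separated molecules. For the oxygen transfer the optimised structures yield a barrier in electronic energy above the separated molecules at B3LYP-D3(BJ)/def2-SVP in the gas phase that comes to 10.5 kcal/mol. A single point with the same functional and another basis set returns a barrier in electronic energy above the separated molecules at B3LYP-D3(BJ)/def2-TZVP//B3LYP-D3(BJ)/def2-SVP in the gas phase that comes to 11.6 kcal/mol. Next in the series stands a barrier in electronic energy above the separated molecules at PBE0-D3(BJ)/def2-SVP//B3LYP-D3(BJ)/def2-SVP in the gas phase that comes to 14.2 kcal/mol. The fourth treatment of this saddle point produces a barrier in electronic energy above the separated molecules at ωB97M-V/def2-TZVP//B3LYP-D3(BJ)/def2-SVP in the gas phase that comes to 21.4 kcal/mol.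

The reaction energies are taken in the same order of levels. The calculation finds a reaction energy in electronic energy between the separate, relaxed molecules of the two sides at B3LYP-D3(BJ)/def2-SVP in the gas phase that comes to -50.1 kcal/mol. Then comes a reaction energy in electronic energy between the separate, relaxed molecules of the two sides at B3LYP-D3(BJ)/def2-TZVP//B3LYP-D3(BJ)/def2-SVP in the gas phase that comes to -47.7 kcal/mol. The third entry is a reaction energy in electronic energy between the separate, relaxed molecules of the two sides at PBE0-D3(BJ)/def2-SVP//B3LYP-D3(BJ)/def2-SVP in the gas phase that comes to -55.2 kcal/mol. The series closes with a reaction energy in electronic energy between the separate, relaxed molecules of the two sides at ωB97M-V/def2-TZVP//B3LYP-D3(BJ)/def2-SVP in the gas phase that comes to -52.1 kcal/mol.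

There remain the shifts of the barrier against the geometry's own level. In electronic energy in the gas phase, the change from B3LYP-D3(BJ)/def2-SVP to B3LYP-D3(BJ)/def2-TZVP//B3LYP-D3(BJ)/def2-SVP raises the barrier, counted from the separated molecules, by 1.1 kcal/mol. In electronic energy in the gas phase, the change from B3LYP-D3(BJ)/def2-SVP to PBE0-D3(BJ)/def2-SVP//B3LYP-D3(BJ)/def2-SVP raises the barrier, counted from the separated molecules, by 3.7 kcal/mol. In electronic energy in the gas phase, the change from B3LYP-D3(BJ)/def2-SVP to ωB97M-V/def2-TZVP//B3LYP-D3(BJ)/def2-SVP raises the barrier, counted from the separated molecules, by 10.9 kcal/mol.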